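Start with the groups, and read them off the reaction as drawn: `FC(F)(F)c1ccc([N:6]=[N+:5]=[N-:9])cc1.OC[C:2]#[CH:4]>>OC[c:2]1[n:6](-c2ccc(C(F)(F)F)cc2)[n:5][n:9][cH:4]1`. As drawn, from left to right, this step is a 1,3-dipolar cycloaddition of an azide to an alkyne.

Which molecule brings what? The first is an azide, a chain of three nitrogen atoms: N6, N5 and N9. What sits on that chain? One end carries a group: N6 is bonded to a benzene ring, and that ring holds a trifluoromethyl group at the position para to N6. N5, in the middle, bears the formal positive charge, and N9, at the open end, bears the formal negative charge. The second molecule is a small alcohol with a triple bond at its end, between the carbons C2 and C4. C2 carries a hydroxymethyl group, a methylene with the hydroxyl group on it. C4 carries one hydrogen atom.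

So each molecule has one reacting end with a group on it, N6 and C2, and one reacting end without such a group, N9 and C4. Which bonds have to change? Two bonds form. N6-C2 forms, between the nitrogen that holds the benzene ring and the carbon that holds the hydroxymethyl group. N9-C4 forms, between the open end of the azide and the carbon with the hydrogen. Does anything break? As drawn, no pair of atoms comes apart. C2-C4 is a triple bond in the alkyne and N5-N9 is a double bond in the azide, and each of them stays on as a bond of the new ring.

And what is new in the product? A five-membered ring of three nitrogen atoms and two carbon atoms, a triazole. In it N6 bears the benzene ring, C2 bears the hydroxymethyl group, and C4 bears its hydrogen.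

In this class two molecules meet at the saddle point; level, geometries and harmonic frequencies: B3LYP-D3(BJ)/def2-SVP; ideal gases, 298.15 K, 1 atm each; barriers count from the separated molecules. From electronic to Gibbs free energy a barrier adds three changes: zero-point energy, thermal enthalpy, and entropy times minus the temperature. A correction of +13.6 kcal/mol leads from 9.8 kcal/mol in electronic energy to 23.4 kcal/mol in free energy. The entropy term alone comes to +13.1 kcal/mol: at the saddle point two molecules move as one unit, and free motion has turned into vibration. Over 132 counted reactions of the class: a median of +12.4 kcal/mol, +11.5 kcal/mol to +14.1 kcal/mol for four in five; here it lies inside that range. Among these reactions a correction of +12.4 kcal/mol brought the electronic barrier to the one in free energy, within a margin of 1.7 kcal/mol, in at least four cases in five. For this reaction the sum is 22.2 kcal/mol, the computed barrier 23.4 kcal/mol: a gap of 1.2 kcal/mol, inside the margin. With the geometries unchanged, a better level, ωB97M-V/def2-TZVP, gives this step an electronic barrier of 17.6 kcal/mol.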